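`C[C:7]1(C)[O:2][CH:3]=[C:9]1C(=O)C(F)(F)F>>C[C:7](C)=[C:9](C(=O)C(F)(F)F)[CH:3]=[O:2]`

`C[Si](C)(C)[C:9]1=[CH:3][O:2][C:7]1(C)C>>C[Si](C)(C)[C:9](=[C:7](C)C)[CH:3]=[O:2]`

The two reactions drawn here belong to one class: read from left to right, each is a four-electron ring opening of a 2H-oxete.

The single change between the two structures is the group on C9: the trifluoroacetyl member carries a trifluoroacetyl group there, bound through its carbonyl carbon, and the trimethylsilyl member carries a trimethylsilyl group, bound through silicon. Each reactant is built on a four-membered ring of one oxygen and three carbons. In that ring O2 is bonded to C3 and C7, C3 bears a hydrogen and a double bond to C9, and C7 bears two methyl groups and a single bond to C9. In both reactions O2-C7 breaks, and the ring opens. C3-C9 drops to a single bond, while O2-C3 and C9-C7 each rise to a double bond. No bond forms between atoms previously unconnected. The changed group sits on C9, an atom outside the breaking bond and directly bonded to its end C7; C9 itself belongs to both C3-C9 and C9-C7. The bond from the changed group to C9 stays in place. Each product is an open-chain aldehyde: C3 and O2 make up a formyl group on C9, and C7 carries its two methyl groups.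

A barrier means, for both members, the height above the reactant at its lowest located minimum; the barriers are given in electronic energy, in the gas phase; a gap is called only where it is larger than 1.0 kcal/mol; the energies at both levels rest on the geometries optimised at B3LYP-D3(BJ)/def2-SVP.

At B3LYP/def2-SVP the barrier is 20.0 kcal/mol for the trifluoroacetyl member and 25.0 kcal/mol for the trimethylsilyl member: the two lie 5.0 kcal/mol apart, and the trifluoroacetyl member has the lower barrier.

The trifluoroacetyl member comes to a barrier of 18.9 kcal/mol at B3LYP-D3(BJ)/def2-SVP, the trimethylsilyl member to one of 24.0 kcal/mol; between the two lies a gap of 5.1 kcal/mol, the trifluoroacetyl member being the lower.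

Between B3LYP/def2-SVP and B3LYP-D3(BJ)/def2-SVP the two barriers move by -1.1 kcal/mol (the trifluoroacetyl member) and -1.0 kcal/mol (the trimethylsilyl member); with its sign, as the trimethylsilyl member's barrier less the trifluoroacetyl member's, the gap reads +5.0 kcal/mol and then +5.1 kcal/mol: a move of 0.1 kcal/mol.

For the 368 pairs counted in this class, which 264 reactions make up, barriers move by 0.5 kcal/mol in the median, gaps by 0.2 kcal/mol, each taken without its sign; in eight of ten pairs the gap moves by 0.4 kcal/mol at most; where the gap is called at B3LYP/def2-SVP, in 294 pairs, the order holds at B3LYP-D3(BJ)/def2-SVP in 290, turns in none and is too close to call in 4; the count takes in this pair too.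

Should a further pair of this class come up, the gap at B3LYP/def2-SVP stands for the gap at B3LYP-D3(BJ)/def2-SVP, give or take 0.4 kcal/mol in eight cases of ten; a single barrier is another matter: its median move, 0.5 kcal/mol, is at least twice the gap's, 0.2 kcal/mol; none of these numbers says how accurate either level is.

This pair's gap moves by 0.1 kcal/mol, within the allowance of 0.4 kcal/mol; the order of the two holds, with the trifluoroacetyl member the lower at B3LYP/def2-SVP as at B3LYP-D3(BJ)/def2-SVP.

How often such an estimate holds was counted on some computed cases of the class; for further cases it may hold less often.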